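Before any number, a sceptic asks what the drawing alone can vouch for. The reaction as drawn is `O=C(c1ccc([C:6]#[N+:8][S-:3])cc1)C(F)(F)F.C[CH:4]=[CH2:9]>>C[C@@H:4]1[S:3][N:8]=[C:6](c2ccc(C(=O)C(F)(F)F)cc2)[CH2:9]1`. On the left, C6 carries a benzene ring with a trifluoroacetyl group in the para position, and S3 is the end of the chain C6-N8-S3, with a formal positive charge on N8 and a formal negative charge on S3. In the alkene, C4 carries the methyl group and C9 is a methylene end. On the right, the methyl group still stands on C4, which is now bonded to S3, and the aryl group still stands on C6. The ring drawn in the product has five atoms: C4, S3, N8, C6 and C9. Two bonds form, C6-C9 and S3-C4. In the drawing, C4-C9 drops to a single bond and C6-N8 drops to a double bond.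

The step drawn here, read from left to right, is a 1,3-dipolar cycloaddition of a nitrile sulfide to an alkene.

What has to be known next is the height of the barrier, and to whom that height belongs: the molecules, or the level that produced it. The saddle point and the minima on both sides were optimised at B3LYP-D3(BJ)/def2-SVP, and each other level is a single point on those geometries. How high is the barrier there? What becomes of that number when the level changes and the structures stay as they are? Does every level shift it the same way? The level is B3LYP-D3(BJ)/def2-SVP in the gas phase and the energies are given in electronic energy, unless something else is named; a barrier is counted from the separated molecules.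

The shifts come ahead of the barriers themselves. Begin with a new functional on the basis set of the geometry. In electronic energy in the gas phase, the change from B3LYP-D3(BJ)/def2-SVP to PBE0-D3(BJ)/def2-SVP//B3LYP-D3(BJ)/def2-SVP moves the barrier, counted from the separated molecules, by 0.5 kcal/mol, which counts as about the same. Next the basis set changes while that functional stays. In electronic energy in the gas phase, the change from B3LYP-D3(BJ)/def2-SVP to PBE0-D3(BJ)/def2-TZVP//B3LYP-D3(BJ)/def2-SVP raises the barrier, counted from the separated molecules, by 1.2 kcal/mol. Another functional then takes over on that same basis set. In electronic energy in the gas phase, the change from B3LYP-D3(BJ)/def2-SVP to ωB97M-V/def2-TZVP//B3LYP-D3(BJ)/def2-SVP raises the barrier, counted from the separated molecules, by 4.4 kcal/mol. The remaining level goes back to the basis set of the geometry, with one functional more. In electronic energy in the gas phase, the change from B3LYP-D3(BJ)/def2-SVP to ωB97X-D/def2-SVP//B3LYP-D3(BJ)/def2-SVP raises the barrier, counted from the separated molecules, by 3.6 kcal/mol.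

With the shifts in hand, what are the barriers themselves, the geometry's own level included? With the saddle point and the minima on both sides kept as optimised at B3LYP-D3(BJ)/def2-SVP, the barrier in electronic energy above the separated molecules in the gas phase comes to 4.2 kcal/mol at B3LYP-D3(BJ)/def2-SVP, 3.7 kcal/mol at PBE0-D3(BJ)/def2-SVP, 5.5 kcal/mol at PBE0-D3(BJ)/def2-TZVP, 8.7 kcal/mol at ωB97M-V/def2-TZVP and 7.9 kcal/mol at ωB97X-D/def2-SVP.

One question remains, and it concerns the two ends of the step alone: how much energy separates the relaxed molecules on the left from the ring on the right? The calculation starts from a reaction energy of -46.6 kcal/mol in electronic energy between the separate, relaxed molecules of the two sides at B3LYP-D3(BJ)/def2-SVP in the gas phase. Next comes a reaction energy of -56.1 kcal/mol in electronic energy between the separate, relaxed molecules of the two sides at PBE0-D3(BJ)/def2-SVP//B3LYP-D3(BJ)/def2-SVP in the gas phase. The change of basis set brings a reaction energy of -54.6 kcal/mol in electronic energy between the separate, relaxed molecules of the two sides at PBE0-D3(BJ)/def2-TZVP//B3LYP-D3(BJ)/def2-SVP in the gas phase. The following functional gives a reaction energy of -54.8 kcal/mol in electronic energy between the separate, relaxed molecules of the two sides at ωB97M-V/def2-TZVP//B3LYP-D3(BJ)/def2-SVP in the gas phase. The remaining level ends the series with a reaction energy of -54.1 kcal/mol in electronic energy between the separate, relaxed molecules of the two sides at ωB97X-D/def2-SVP//B3LYP-D3(BJ)/def2-SVP in the gas phase.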